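Begin at the reactant end of the path, where each molecule still has every bond as drawn, and take nothing on trust, the drawing included. The reaction reads `O=C1CC[N+:8](=[CH2:9])[N-:1]1.C1COC([C:4]#[CH:3])O1>>O=C1CC[N:8]2[CH2:9][CH:3]=[C:4](C3OCCO3)[N:1]12`. As drawn, from left to right, this step is a 1,3-dipolar cycloaddition of an azomethine imine to an alkyne.

Check the left side atom by atom. In `O=C1CC[N+:8](=[CH2:9])[N-:1]1` the ring is five-membered, with a carbonyl group, two methylene groups and two nitrogens. N8 bears the positive charge and a double bond to the methylene carbon C9, which stands outside the ring. N1 bears the negative charge and is bonded to N8 and to the carbonyl carbon. In `C1COC([C:4]#[CH:3])O1` a five-membered ring contains two oxygens, with one ring carbon between them. That ring carbon is bonded to C4, and C4 has a triple bond to the terminal carbon C3, which bears a hydrogen.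

The right side names the bonds at stake. C9-C3 forms and N1-C4 forms, so two bonds form and every atom of both molecules stays on board. C9-N8 drops to a single bond. C3-C4 is drawn triple on the left and double on the right. N8 and N1 carry no formal charge on the right. The product as drawn has two five-membered rings sharing a nitrogen-nitrogen bond, and the ring with the two oxygens stands apart from them.

A drawing is only a claim, and a sceptic wants figures for it. The terms come first: what follows is electronic energy at B3LYP-D3(BJ)/def2-SVP in the gas phase, with each barrier counted from the complex of the two partners, wherever nothing else is named. Likewise, by bond order is meant the Wiberg bond order in the IAO basis, by charge the IAO charge.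

Now the path itself. The path runs in one stage.

Where on it does the transition state lie? The transition state comes at 35% of the stretch of the path in which the bonds change.

How far apart do C9 and C3 stand there, and N1 and C4? The point at 35% of the stretch of the path in which the bonds change has an electronic energy at B3LYP-D3(BJ)/def2-SVP in the gas phase of 13.0 kcal/mol above the complex of the two partners, with 2.16 Å for C9-C3 (bond order 0.35), 2.33 Å for N1-C4 (0.24).

How high is the barrier? The calculation finds a barrier that comes to 13.0 kcal/mol in electronic energy above the complex of the two partners at B3LYP-D3(BJ)/def2-SVP in the gas phase. Beside it stands a barrier that comes to 15.6 kcal/mol in electronic energy above the complex of the two partners at ωB97M-V/def2-TZVP//B3LYP-D3(BJ)/def2-SVP in the gas phase.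

And how far have the bond changes come at that saddle point? Judged by how far the bond changes have come at the transition state, 28% on average (under 40% early, over 60% late), the transition state is early; the per cent of the stretch says where it lies on the way, which is another measure.

Past the transition state, what lengths and bond orders do C9-C3 and N1-C4 have? The point at 98% of the stretch of the path in which the bonds change has an electronic energy at B3LYP-D3(BJ)/def2-SVP in the gas phase of 35.5 kcal/mol below the complex of the two partners, with 1.53 Å for C9-C3 (bond order 1.00), 1.51 Å for N1-C4 (0.98). The path goes on beyond the point at 98% of that stretch: the energy there is still 17.2 kcal/mol above the minimum at the product end of the path. The calculation gives a reaction energy of -52.7 kcal/mol in electronic energy between the minima at the two ends of the path at B3LYP-D3(BJ)/def2-SVP in the gas phase.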